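As drawn, the open-chain reactant `C[C:6]#[C:8][NH:9]/[N:2]=[CH:5]\N` carries a methyl group on the alkyne carbon C6, while the other alkyne carbon, C8, is bonded to the nitrogen N9, which bears a hydrogen. N9 is joined by a single bond to N2, and N2 by a double bond to C5, a carbon that holds one hydrogen and an amino group. In the product `C[C:6]1=[C-:8][NH+:9]=[N:2][C@H:5]1N` these five labelled atoms make up a five-membered ring. The bond C5-C6 forms, and nothing in the drawn structures breaks. The triple bond C8-C6 drops to a double bond, C5-N2 drops to a single bond, and N9-N2 rises to a double bond. The drawn product places a formal negative charge on C8 and a formal positive charge on N9, its neighbour in the ring.

From these structures alone, the forecaster reasoned that the alkyne would have to bend strongly for the two carbon atoms to meet, and it reasoned that such bending should be costly. The forecaster thought that the nitrogen substituents would push electron density toward the far alkyne carbon, so that bonding at the methyl-bearing carbon should run against the native polarization. The forecaster judged that a charge-separated product would lie above the reactant, and it expected a barrier beyond that of an ordinary ring closure. On the same grounds the transition state was expected to come late, with the new bond largely made. With a single bond to form, the forecaster expected bending and bonding to go hand in hand in one stage.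

Two conventions are needed for the walk along the path. For the energies, what follows is electronic energy at B3LYP-D3(BJ)/def2-SVP in the gas phase wherever nothing else is named, with each barrier counted from the minimum at the reactant end of the path. For the bonds, by bond order is meant the Wiberg bond order in the IAO basis.

The place to look at the reactant end is the gap between the two carbon atoms that must join: at 6% of the stretch of the path in which the bonds change the electronic energy at B3LYP-D3(BJ)/def2-SVP in the gas phase is 38.5 kcal/mol above the minimum at the reactant end of the path, with C5-C6 at 2.45 Å (bond order 0.08). The next question is where on this stretch the summit stands, and the calculation's answer is that the transition state lies at 52% of the stretch of the path in which the bonds change. On its position, the blind forecast that the transition state would be late does not hold: judged by how far the bond changes have come, the transition state is central.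

Beyond the summit the same carbon-carbon contact remains the thing to watch, and at 78% of the stretch of the path in which the bonds change the electronic energy at B3LYP-D3(BJ)/def2-SVP in the gas phase is 49.6 kcal/mol above the minimum at the reactant end of the path, with C5-C6 at 1.81 Å (bond order 0.77). The blind forecast that the path would run in one stage holds: the path runs in one stage.

How high is the summit itself? The path's own level yields a 56.5 kcal/mol barrier in electronic energy above the minimum at the reactant end of the path at B3LYP-D3(BJ)/def2-SVP in the gas phase. A single-point energy on the same geometries gives a 58.9 kcal/mol barrier in electronic energy above the minimum at the reactant end of the path at ωB97M-V/def2-TZVP//B3LYP-D3(BJ)/def2-SVP in the gas phase. As to the height, the blind forecast of 36.0 kcal/mol for the barrier in electronic energy above the minimum at the reactant end of the path at B3LYP-D3(BJ)/def2-SVP in the gas phase lies 20.5 kcal/mol under the calculated value.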